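`COC(=O)[C:5]1=[C:8](Cl)[C@@H:4]2CC[C@H:6]1[C:2]2=[O:3]`

The bonds to watch are C4-C2, C6-C2, C4-C8, C5-C6, C2-O3 and C8-C5, in the reaction `COC(=O)[C:5]1=[C:8](Cl)[C@@H:4]2CC[C@H:6]1[C:2]2=[O:3]>>COC(=O)[C:5]1=[CH:6]CC[CH:4]=[C:8]1Cl.[C-:2]#[O+:3]`.

The step drawn here, read from left to right, is a cheletropic loss of carbon monoxide from a cyclic ketone to a diene.

What is the starting molecule? The reactant `COC(=O)[C:5]1=[C:8](Cl)[C@@H:4]2CC[C@H:6]1[C:2]2=[O:3]` is a bridged bicyclic ketone. Its two bridgehead carbons are C4 and C6, each carrying one hydrogen, and both are stereocentres as drawn. Three bridges join them: the carbonyl carbon C2 with its oxygen O3, the alkene carbons C8 and C5, and a pair of methylene groups. A six-membered ring runs through C4, C8, C5, C6 and the two methylene carbons, and C2 spans that ring from C4 to C6.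

What comes out of it? The products are the diene `COC(=O)[C:5]1=[CH:6]CC[CH:4]=[C:8]1Cl` and carbon monoxide `[C-:2]#[O+:3]`, which holds C2 and O3. The diene keeps the six-membered carbon ring. One of its double bonds lies between C4 and C8, the other between C5 and C6, and C8-C5 links the two. The methylene pair is untouched, and C4 and C6 are now alkene carbons, each still carrying its hydrogen.

Which bonds break, and which form? Two bonds break, C4-C2 and C6-C2, and these are the two links of the carbonyl carbon to the bridgeheads. As drawn, no bond forms between atoms that were apart in the reactant. C2 keeps O3 as its one partner, and C2-O3 is drawn double in the ketone and triple in carbon monoxide.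

What happens in the ring that stays? Three of its bonds change order. C4-C8 rises to a double bond. C5-C6 rises to a double bond. C8-C5 drops to a single bond. The one double bond of the reactant thus gives way to two double bonds on either side of it.

What sits on the reacting atoms? C5 bears the methyl ester group and C8 bears chlorine, and neither of these alkene carbons has a hydrogen. C6 is the neighbour of the ester-bearing C5, and C4 is the neighbour of the chlorine-bearing C8. Each bridgehead also has one methylene neighbour. C2 bears nothing beyond O3 and its two bridgehead links. The two ends of the alkene carry different groups, so C4 and C6 are different atoms as drawn, and C4-C2 and C6-C2 are two different bonds.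

How far a bond has come means the share that it has made of its change in Wiberg bond order between the path's two ends; energies are electronic, at B3LYP-D3(BJ)/def2-SVP, in the gas phase, counted from the minimum at the reactant end of the path.

The barrier comes to 35.3 kcal/mol, the reaction energy to +9.6 kcal/mol.

The saddle point in numbers: C4-C2 2.21 Å (bond order 0.33) and C6-C2 2.04 Å (bond order 0.42).

There the two breaking bonds have come 59% of their way on the mean; in its class, 333 steps computed alike, the median is 58% and eight of ten lie between 56% and 60%: this step lies at the upper edge of that span.

These steps split at their median reaction energy, +28.4 kcal/mol: the less uphill half has its saddle points at a median of 57%, the other half at 58%: in this class the two halves do not part clearly; this step is of the less uphill half.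

Three classes computed alike, in the order of their median reaction energies, each with that median and with the median of how far the bonds have come at its saddle points: a 1,3-dipolar cycloaddition of a nitrile ylide to an alkene, 166 steps: -61.9 kcal/mol, 23%; a Claisen-type [3,3]-sigmatropic rearrangement of an allyl vinyl or allyl aryl ether, sulfide or amine, 2,117 steps: -16.3 kcal/mol, 44%; this step's class, 333 steps: +28.4 kcal/mol, 58%. At the more reliable ωB97M-V/def2-TZVP the median reaction energy for the 1,3-dipolar cycloaddition of a nitrile ylide to an alkene would be about -70 kcal/mol in place of -61.9 kcal/mol.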